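Start with what stands on the page: `C/[CH:2]=[C:1](\F)C(=[OH+])[CH:5]=[CH2:8]>>C[C@@H:2]1[CH2:8][CH+:5]C(O)=[C:1]1F`. C1 carries a fluorine atom and is joined to the carbon that bears the protonated oxygen. C2, its double-bond partner, carries a methyl group. On the other side of that same carbon sits C5, and C5 is double-bonded to C8, a methylene end with no group on it. The formal charge stands on oxygen at the left and on C5 at the right, where the oxygen has become a hydroxy group. The product contains a five-membered carbon ring.

What has to change? C8-C2 forms. C8-C5 drops to a single bond, C1-C2 drops to a single bond, and the bond from C1 to the oxygen-bearing carbon rises to a double bond. The step drawn here, read from left to right, is a Nazarov cyclisation.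

What has to be known before anyone quotes a barrier for this step? From which point is the climb counted? With which level of theory? What becomes of the number when either of these changes? The convention comes ahead of the number: what follows is electronic energy at ωB97M-V/def2-TZVP on geometries from B3LYP-D3(BJ)/def2-SVP in the gas phase wherever nothing else is named, with each barrier counted from the reactant at its lowest located minimum. On that footing, the calculation gives this cation a barrier in electronic energy above the reactant at its lowest located minimum at ωB97M-V/def2-TZVP//B3LYP-D3(BJ)/def2-SVP in the gas phase that comes to 21.1 kcal/mol.

Now the zero. What happens if the count starts from the minimum that the path itself reaches at its reactant end? Measured from there, the same saddle point carries a barrier in electronic energy above the minimum at the reactant end of the path at ωB97M-V/def2-TZVP//B3LYP-D3(BJ)/def2-SVP in the gas phase that comes to 18.3 kcal/mol.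

Next the method. What belongs to the level of theory alone? To find out, the structures stay fixed and the energy method changes: with the saddle point and the minima on both sides kept as optimised at B3LYP-D3(BJ)/def2-SVP, the barrier in electronic energy above the reactant at its lowest located minimum in the gas phase comes to 22.8 kcal/mol at B3LYP-D3(BJ)/def2-SVP, 23.8 kcal/mol at B3LYP/6-31G(d), 22.1 kcal/mol at M06-2X/def2-TZVP, 21.6 kcal/mol at ωB97X-D/6-311+G(d,p) and 21.1 kcal/mol at ωB97M-V/def2-TZVP. And what does each change amount to, set against the level of the geometries? Taking the levels in turn, in electronic energy in the gas phase, the change from B3LYP-D3(BJ)/def2-SVP to B3LYP/6-31G(d)//B3LYP-D3(BJ)/def2-SVP moves the barrier, counted from the reactant at its lowest located minimum, by 1.0 kcal/mol, which counts as about the same. For the next one, in electronic energy in the gas phase, the change from B3LYP-D3(BJ)/def2-SVP to M06-2X/def2-TZVP//B3LYP-D3(BJ)/def2-SVP moves the barrier, counted from the reactant at its lowest located minimum, by 0.7 kcal/mol, which counts as about the same. For the last, in electronic energy in the gas phase, the change from B3LYP-D3(BJ)/def2-SVP to ωB97X-D/6-311+G(d,p)//B3LYP-D3(BJ)/def2-SVP lowers the barrier, counted from the reactant at its lowest located minimum, by 1.2 kcal/mol.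

One question remains: where does the step lead once C8-C2 has formed? The step has a reaction energy in electronic energy between the minima at the two ends of the path at ωB97M-V/def2-TZVP//B3LYP-D3(BJ)/def2-SVP in the gas phase that comes to -7.0 kcal/mol. The same path has a reaction energy in electronic energy between the minima at the two ends of the path at B3LYP-D3(BJ)/def2-SVP in the gas phase that comes to -3.5 kcal/mol.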